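`C[C:9](C)=[N+:8]=[N-:4].C[C:1](C)=[CH:2]CC#N`

I have to make two bonds: C9-C1 and N4-C2. The step as drawn is `C[C:9](C)=[N+:8]=[N-:4].C[C:1](C)=[CH:2]CC#N>>C[C:9]1(C)[N:8]=[N:4][C@@H:2](CC#N)[C:1]1(C)C`. I see no bond lost outright. C9-N8 drops to a single bond. C1-C2 drops to a single bond. N8-N4 is drawn double on both sides.

Now I read the partners, one at a time. In `C[C:9](C)=[N+:8]=[N-:4]`, C9 carries two methyl groups and a double bond to N8. N8 bears the formal plus charge. N4 bears the formal minus charge and is the end of the chain. In `C[C:1](C)=[CH:2]CC#N`, C1 carries two methyl groups and a double bond to C2. C2 carries one hydrogen and a methylene group, and that methylene group holds the cyano group. The cyano group keeps its bonds on both sides of the arrow.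

So the pairing is settled by the drawing. C9 has to bond to C1. N4 has to bond to C2. Each end of the chain C9, N8, N4 takes one new partner, and each atom of the former alkene unit takes one too.

I check the other side of the arrow. In `C[C:9]1(C)[N:8]=[N:4][C@@H:2](CC#N)[C:1]1(C)C`, I count a five-membered ring: C9, N8, N4, C2, C1. The formal charges are gone. C2 is drawn as a stereocentre. C9 and C1 are neighbours in the ring, and each holds two methyl groups.

The step drawn here, read from left to right, is a 1,3-dipolar cycloaddition of a diazo compound to an alkene.

I fix my terms now. Unless something else is named, barriers are counted from the complex of the two partners and given in electronic energy, in the gas phase, at B3LYP-D3(BJ)/def2-SVP. For the bonds, the bond orders are of Wiberg's kind, in the IAO basis.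

The atoms to watch are C9 and C1, then N4 and C2. At 4% of the stretch of the path in which the bonds change, the electronic energy at B3LYP-D3(BJ)/def2-SVP in the gas phase is 9.2 kcal/mol above the complex of the two partners, with C9-C1 at 2.74 Å (bond order 0.06), N4-C2 at 2.55 Å (0.07).

Where does the transition state lie on this stretch? The transition state is reached at 41% of the stretch of the path in which the bonds change. How high is it? The calculation gives an 18.6 kcal/mol barrier at B3LYP-D3(BJ)/def2-SVP in the gas phase, in electronic energy, above the complex of the two partners. Next to it comes a 20.5 kcal/mol barrier at ωB97M-V/def2-TZVP//B3LYP-D3(BJ)/def2-SVP in the gas phase, in electronic energy, above the complex of the two partners.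

I set C9-C1 against N4-C2 at that saddle point. Has one of them come further there? At the transition state, C9-C1 and N4-C2 are about equally far along. And how far have the two come? The two forming bonds have made 35% of their change in bond order at the transition state, on average: by that measure (under 40% early, over 60% late) it is early; where it lies on the way, in per cent of the stretch, is another measure. Over the whole stretch, do they change together or one after the other? Along the path C9-C1 and N4-C2 change together.

Now I return to C9-C1 and N4-C2: at 74% of the stretch of the path in which the bonds change, the electronic energy at B3LYP-D3(BJ)/def2-SVP in the gas phase is 5.0 kcal/mol above the complex of the two partners, with C9-C1 at 1.96 Å (bond order 0.74), N4-C2 at 1.86 Å (0.73).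

The path goes on beyond the point at 74% of that stretch: the energy there is still 27.8 kcal/mol above the minimum at the product end of the path. The step has a -22.8 kcal/mol reaction energy at B3LYP-D3(BJ)/def2-SVP in the gas phase, in electronic energy, between the minima at the two ends of the path. With the geometries unchanged, a better level, ωB97M-V/def2-TZVP, gives this step a reaction energy of -32.3 kcal/mol.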